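In the reactant `COC(=O)[C@H]1[C@@H](Cl)[C@@H:2]2[CH:4]=[CH:3][C@H:6]1[C:5](=O)[O:1]2`, C2 carries the ring oxygen O1 and stands next to the carbon that bears the chlorine. C6 carries the carbonyl carbon C5 and stands next to the carbon that bears the ester group. Between C2 and C6 runs the double bond C3-C4, so each of these two carbons is allylic. The chlorine and the ester group thus stand one carbon away from the bonds that break. The reaction as drawn is `COC(=O)[C@H]1[C@@H](Cl)[C@@H:2]2[CH:4]=[CH:3][C@H:6]1[C:5](=O)[O:1]2>>O=[C:5]=[O:1].COC(=O)[C@H]1[C@@H](Cl)[CH:2]=[CH:4][CH:3]=[CH:6]1`.

The step drawn here, read from left to right, is a retro-Diels-Alder loss of carbon dioxide from the bicyclic adduct of a 2-pyrone and an alkene.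

Reading the two sides against each other, C6-C5 breaks and C2-O1 breaks. C3-C4 drops to a single bond, C4-C2 and C6-C3 each rise to a double bond, and O1-C5 rises to a double bond in the carbon dioxide that leaves. The ring left behind is a conjugated diene that still carries the chlorine and the ester group.

From the structures one would expect both bonds to break in a single pericyclic transition state. The forecaster reasoned that the chlorine and the ester group would slightly weaken those bonds by induction. The forecaster judged that the barrier should be kept down by the exceptional stability of carbon dioxide as a leaving fragment. The forecaster reasoned that the very strong bonds of carbon dioxide would outweigh the loss of one carbon-oxygen and one carbon-carbon single bond. A step downhill in electronic energy was therefore expected.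

Unless something else is named, an energy here is an electronic energy at ωB97M-V/def2-TZVP on geometries from B3LYP-D3(BJ)/def2-SVP in the gas phase and a barrier is counted from the reactant at its lowest located minimum. The climb to the saddle point is a 41.7 kcal/mol barrier in electronic energy above the reactant at its lowest located minimum at ωB97M-V/def2-TZVP//B3LYP-D3(BJ)/def2-SVP in the gas phase. The blind forecast of 31.0 kcal/mol for the barrier in electronic energy above the reactant at its lowest located minimum at ωB97M-V/def2-TZVP//B3LYP-D3(BJ)/def2-SVP in the gas phase came out 10.7 kcal/mol too low.

That electronic figure is the starting point for the other kinds of energy. The first correction gives a 38.9 kcal/mol barrier in electronic energy with zero-point energy above the reactant at its lowest located minimum at ωB97M-V/def2-TZVP//B3LYP-D3(BJ)/def2-SVP in the gas phase. Thermal terms then give a 39.3 kcal/mol barrier in enthalpy above the reactant at its lowest located minimum at ωB97M-V/def2-TZVP//B3LYP-D3(BJ)/def2-SVP in the gas phase. The free energy of activation is the difference in free energy between the saddle point and the reactant, the quantity that transition-state theory relates to a rate constant. At this stage the calculation reports a 38.4 kcal/mol barrier in free energy (harmonic, 1 atm) above the reactant at its lowest located minimum at ωB97M-V/def2-TZVP//B3LYP-D3(BJ)/def2-SVP in the gas phase. Changing the standard state gives a 38.4 kcal/mol barrier in free energy (harmonic, 1 M) above the reactant at its lowest located minimum at ωB97M-V/def2-TZVP//B3LYP-D3(BJ)/def2-SVP in the gas phase. A separate treatment of the low modes gives a 38.5 kcal/mol barrier in free energy (low modes after Grimme, 1 atm) above the reactant at its lowest located minimum at ωB97M-V/def2-TZVP//B3LYP-D3(BJ)/def2-SVP in the gas phase. Its counterpart in the other standard state is a 38.5 kcal/mol barrier in free energy (low modes after Grimme, 1 M) above the reactant at its lowest located minimum at ωB97M-V/def2-TZVP//B3LYP-D3(BJ)/def2-SVP in the gas phase.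

Where the step leads is the last question. The step has a reaction energy that comes to -11.4 kcal/mol in electronic energy between the minima at the two ends of the path at ωB97M-V/def2-TZVP//B3LYP-D3(BJ)/def2-SVP in the gas phase. The geometry level finds a reaction energy that comes to -15.4 kcal/mol in electronic energy between the minima at the two ends of the path at B3LYP-D3(BJ)/def2-SVP in the gas phase. Full separation yields a reaction energy that comes to -7.5 kcal/mol in electronic energy between the separate, relaxed molecules of the two sides at ωB97M-V/def2-TZVP//B3LYP-D3(BJ)/def2-SVP in the gas phase. On the same quantity, the blind forecast of -12.0 kcal/mol for the reaction energy in electronic energy between the separate, relaxed molecules of the two sides at ωB97M-V/def2-TZVP//B3LYP-D3(BJ)/def2-SVP in the gas phase came out 4.5 kcal/mol too low.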